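Start with what sits on the reacting atoms in `CCOC(=O)[CH2:9][c:8]1[n:3][o:5][c:6](=O)[o:2]1>>CCOC(=O)[CH2:9][N:3]=[C:8]=[O:2].O=[C:6]=[O:5]`: C8 carries the side chain through C9, a methylene carbon with two hydrogens and, on its far side, the ethyl ester group; C6 carries a carbonyl oxygen that has no label; N3, O5 and O2 carry nothing beyond their ring neighbours. The step drawn here, read from left to right, is a loss of carbon dioxide from a dioxazolone to an isocyanate (the Lossen type).

The ring of the reactant has five members: two carbons, one nitrogen and two oxygens. Going round it by label: C8 is bonded to N3, N3 to O5, O5 to C6, C6 to O2, and O2 closes the ring back onto C8. That puts C8 between N3 and O2, with C9 as its third neighbour and no hydrogen on it. C6 stands between O5 and O2, and its carbonyl oxygen lies outside the ring. C9 lies outside the ring too. The reactant and both products are drawn neutral, with no formal charges.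

Three bonds break and one forms. N3-O5 breaks, and C6-O2 breaks: these are two cuts through the ring, and they separate the C6 unit from the rest. C9-C8 breaks, which takes the side chain off the ring carbon. C9-N3 forms, a new carbon-nitrogen bond. C8-O2 rises to a double bond, and so does O5-C6.

One product is `CCOC(=O)[CH2:9][N:3]=[C:8]=[O:2]`: C9 now bears N3 of a new isocyanate group, whose carbon C8 holds only N3 and O2, and the ester group and the two hydrogens on C9 stay as drawn. The other is `O=[C:6]=[O:5]`, built from C6, O5 and the old carbonyl oxygen.

Electronic energies in the gas phase, barriers from the reactant at its lowest located minimum; both levels on geometries from B3LYP-D3(BJ)/def2-SVP. The barrier of this step: 39.5 kcal/mol at B3LYP-D3(BJ)/def2-SVP; 35.8 kcal/mol at B3LYP-D3(BJ)/def2-TZVP; the move, -3.7 kcal/mol. That move has a median of -3.9 kcal/mol in its class (132 steps computed alike) and runs from -4.5 kcal/mol to -3.1 kcal/mol in eight of ten: this step lies inside that span. For a next step of this class computed alike: add the class's median to the barrier at B3LYP-D3(BJ)/def2-SVP and allow for 0.8 kcal/mol: so near the sum came to the barrier at B3LYP-D3(BJ)/def2-TZVP in eight of ten or more of these steps. On this step itself 39.5 kcal/mol with the median added gives 35.6 kcal/mol, 0.2 kcal/mol from the 35.8 kcal/mol at B3LYP-D3(BJ)/def2-TZVP: within that allowance. On the same geometries the more reliable ωB97M-V/def2-TZVP gives this step a barrier of 43.0 kcal/mol.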